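Notes on one step, starting from the bonds that have to be made and broken, on the labels of this reaction: `[H]/[N:5]=[CH:4]/[CH:1]1O[C:3]1(C)[CH2:2]C>>C/[CH:2]=[C:3](/C)O/[CH:1]=[CH:4]\[NH2:5]`. By its class are meant the steps of two public data sets, computed anew, that share its pattern of bonds formed, broken and changed in order between the same elements.

To make: N5-H2. To break: C2-H2 and C3-C1. Three others change in order: C3-C2 and C1-C4 each rise to a double bond, and N5-C4 drops to a single bond. One molecule goes in and one comes out, so all of this happens inside a single skeleton.

The reactant, `[H]/[N:5]=[CH:4]/[CH:1]1O[C:3]1(C)[CH2:2]C`, is an epoxide: a three-membered ring of C1, C3 and one oxygen. C1 bears one hydrogen and the imine carbon C4. C4 bears one hydrogen and is double-bonded to N5, and N5 bears one hydrogen of its own. C3 bears no hydrogen: its two substituents are a methyl group and an ethyl group. C2 is the methylene carbon of that ethyl group, with a methyl group and two hydrogens, H2 being one of them. So H2 starts on a carbon and has to end on the imine nitrogen, and the ring bond that breaks is the one between the two ring carbons. The oxygen stays bonded to C1 and C3, and neither carbon-oxygen bond changes. At the saddle point the reacting atoms form a ring of six atoms: H2, N5, C4, C1, C3 and C2.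

The product, `C/[CH:2]=[C:3](/C)O/[CH:1]=[CH:4]\[NH2:5]`, is an open-chain ether with a carbon-carbon double bond on each side of the oxygen, and N5 is now an amino nitrogen bearing two hydrogens, the former H2 one of them.

Both barriers are electronic energies in the gas phase, counted from the minimum at the reactant end of the path, on geometries from B3LYP-D3(BJ)/def2-SVP. This step's barrier reads 35.5 kcal/mol at B3LYP/def2-SVP and 35.0 kcal/mol at B3LYP-D3(BJ)/def2-SVP, a move by -0.5 kcal/mol. The 41 steps of its class computed alike show -0.8 kcal/mol in the median for that change, eight of ten between -1.3 kcal/mol and -0.3 kcal/mol: this step lies inside that span. In eight of ten or more of these steps the class's median, added to the barrier at B3LYP/def2-SVP, gave the barrier at B3LYP-D3(BJ)/def2-SVP to within 0.5 kcal/mol: on a next step of the class computed alike allow for that much. For this step the sum is 34.7 kcal/mol and the barrier at B3LYP-D3(BJ)/def2-SVP 35.0 kcal/mol: 0.3 kcal/mol apart, within the allowance; taken as it is, the barrier at B3LYP/def2-SVP misses that at B3LYP-D3(BJ)/def2-SVP by 0.5 kcal/mol; this step is one of the 41 steps counted.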